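Hydrogen is all that sits on the two reacting carbons of `[CH:6]#[N+:1][O-:9]` and `[CH2:2]=[S:3]`, which give `[CH:6]1=[N:1][O:9][CH2:2][S:3]1`: C6 carries one hydrogen and C2 carries two, with no other group on either. As drawn, from left to right, this step is a 1,3-dipolar cycloaddition of a nitrile oxide to a thiocarbonyl group. The nitrile oxide is a chain of three atoms: C6 is triple-bonded to N1, which bears a positive formal charge, and N1 is singly bonded to O9, which bears a negative one. The other partner is thioformaldehyde, its methylene carbon C2 double-bonded to S3. The product is a neutral ring of five atoms, with no formal charge on N1 or O9. Two bonds are new: C6-S3 links the nitrile oxide's carbon to sulfur, and O9-C2 links its oxygen to the methylene carbon. No link between two atoms is gone. C6-N1, triple on the left, is double on the right, and S3-C2 drops to a single bond. Electronic energies in the gas phase are used throughout; the two levels differ in how the energy is computed, not in the structures: the geometries are those of B3LYP-D3(BJ)/def2-SVP; a reaction energy is the difference between the separate, relaxed molecules of the two sides. This step's reaction energy is -43.0 kcal/mol at B3LYP-D3(BJ)/def2-SVP and -42.6 kcal/mol at B3LYP-D3(BJ)/def2-TZVP; the shift is +0.4 kcal/mol. Over 71 counted steps of this class, the shift has its median at +2.3 kcal/mol; +1.0 kcal/mol to +3.2 kcal/mol holds eight of ten; this step is among those counted and lies under that span. With a further step of this class in hand, the estimate of the reaction energy at B3LYP-D3(BJ)/def2-TZVP is the value at B3LYP-D3(BJ)/def2-SVP plus 2.3 kcal/mol; 1.3 kcal/mol is the margin, as far as that span reaches from the median; it is the shift's spread that the margin measures: how near either level comes to the true value is another matter. On this step: -43.0 kcal/mol plus 2.3 kcal/mol gives -40.7 kcal/mol; the calculation at B3LYP-D3(BJ)/def2-TZVP has -42.6 kcal/mol, a gap of 1.9 kcal/mol, outside the margin.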